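The forecaster's first thought went to the two carbon ends of the nitrogen unit and the triple bond they would have to reach. Here is the step: `C=C/[CH:4]=[N+:2](\C)[CH2-:8].COC(=O)OC[C:7]#[CH:5]>>C=C[C@H:4]1[N:2](C)[CH2:8][C:7](COC(=O)OC)=[CH:5]1`. As drawn, from left to right, this step is a 1,3-dipolar cycloaddition of an azomethine ylide to an alkyne. Partner A is `C=C/[CH:4]=[N+:2](/[CH2-:8])C`, which bears N2, C4 and C8, and partner B is `[CH:5]#[C:7]COC(=O)OC`, which bears C5 and C7.

Anyone who has drawn a few rings can read the connections straight off the page. In partner A, N2 carries a methyl group and sits between C4 and C8. C4 carries the vinyl group, and C8 is a bare methylene end. In partner B, C5 is the terminal alkyne carbon, and C7 carries the methylene that links to the carbonate. Two bonds form, C4-C5 and C8-C7. They close a five-membered ring made of N2, C4, C5, C7 and C8, the C4-N2 double bond drops to a single bond, and C5-C7 becomes the ring double bond.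

The forecaster reasoned that the ylide carried no stabilising acceptor, only a methyl on nitrogen and a vinyl group. It reasoned that such a dipole would lie high and be strongly nucleophilic. The forecaster judged the alkyne essentially unactivated, and it reasoned that the carbonate one methylene away could exert only a weak inductive pull. The main interaction should then be the filled orbital of the dipole giving into the empty orbital of the alkyne. The forecaster expected a strongly exothermic step, with two new single bonds and a ring gained. The forecaster concluded that this orbital match should ease the climb, and it guessed a figure for the barrier from the complex of the two partners.

The two new bonds were expected to pull in opposite directions. The forecaster reasoned that C8 was the more nucleophilic ylide carbon, which would favour C8-C7. The forecaster judged C7 an internal carbon with the smaller empty-orbital coefficient. It reasoned that the terminal carbon C5 would carry the larger one. The vinyl group on C4 should also spread charge and make C4 the better site for new bonding. The forecaster concluded that C4-C5 should be the shorter of the two forming bonds, with both still long. The forecaster expected an early transition state for an exothermic step of this kind.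

Now for the calculation. Unless something else is named, an energy here is a free energy (low modes after Grimme, 1 M) at ωB97M-V/def2-TZVP on geometries from B3LYP-D3(BJ)/def2-SVP in the gas phase and a barrier is counted from the complex of the two partners. The overall course comes before any height: the path runs in one stage. For the climb itself, the calculation finds a 5.5 kcal/mol barrier in free energy (low modes after Grimme, 1 M) above the complex of the two partners at ωB97M-V/def2-TZVP//B3LYP-D3(BJ)/def2-SVP in the gas phase. The blind forecast of 13.0 kcal/mol for the barrier in free energy (low modes after Grimme, 1 M) above the complex of the two partners at ωB97M-V/def2-TZVP//B3LYP-D3(BJ)/def2-SVP in the gas phase lies 7.5 kcal/mol over the calculated value. The step as a whole comes with a reaction energy of -71.7 kcal/mol in free energy (low modes after Grimme, 1 M) between the minima at the two ends of the path at ωB97M-V/def2-TZVP//B3LYP-D3(BJ)/def2-SVP in the gas phase.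

Each partner pays a price to get into position: the electronic distortion energy of partner A at B3LYP-D3(BJ)/def2-SVP in the gas phase, 5.2 kcal/mol, and that of partner B, 5.6 kcal/mol, are about the same. Against that price stands an electronic interaction energy of -15.4 kcal/mol between the two distorted partners at the transition state at B3LYP-D3(BJ)/def2-SVP in the gas phase. On the orbitals, the gap from the HOMO of partner B to the LUMO of partner A at B3LYP-D3(BJ)/def2-SVP, 6.8 eV, is larger than the gap from the HOMO of partner A to the LUMO of partner B at B3LYP-D3(BJ)/def2-SVP, 4.4 eV.

Next come the two ring bonds, which a chemist would want to see on a drawing of the saddle point. The optimised structure has C4-C5 at 2.44 Å at the transition state. The forecast of 2.25 Å for C4-C5 is 0.19 Å shorter than the calculated value. For the other ring bond, the same structure has C8-C7 at 2.45 Å. The forecast of 2.42 Å for C8-C7 is 0.03 Å shorter than the calculated value and counts as a hit. The finished ring has C4-C5 at 1.51 Å at the product end of the path and C8-C7 at 1.51 Å.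

How far has the electronic change gone at the saddle point? By bond order is meant the Wiberg bond order in the IAO basis, by charge the IAO charge, at B3LYP-D3(BJ)/def2-SVP. Charge has passed between the partners: partner A has given up 0.14 e of charge at the transition state, and partner B has taken up 0.14 e of charge at the transition state. Among the bonds already in place, the calculation has a C4-N2 bond order of 1.29 at the transition state, an N2-C8 bond order of 1.34 and a C5-C7 bond order of 2.62. The new ring bonds show a C4-C5 bond order of 0.20 and a C8-C7 bond order of 0.21. The two forming bonds have made 20% of their change in bond order on average. At the transition state, C8-C7 and C4-C5 are about equally far along, with a synchronicity of 0.99 at the transition state. The blind forecast that the transition state would be early holds: this is an early transition state.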